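Two ring systems make up this molecule, a benzothiophene and a quinoline, and an amide link joins them: `c1(ccc(c2s[c:2](cc21)[C:4]([NH:3][c:1]1nc2ccccc2c(C(O)(C)C)c1)=[O:5])C(=O)C)C(C)=O`. The benzothiophene bears an acetyl group on each of the benzene carbons beside the ring fusion, and both acetyl groups sit away from the amide. Its thiophene carbon C2 holds the carbonyl carbon C4. On the other side of the amide, N3 carries H3 and the quinoline carbon C1. The sulfur is bonded to C2 and the quinoline ring nitrogen is bonded to C1, which puts a ring heteroatom on each flank of the amide. Two atoms along from C1, the quinoline holds a carbon bearing two methyl groups and a hydroxyl.

Read along the chain C2-C4-N3-C1, the amide is the only link between the ring systems. Each bond of that chain can turn, and the one we follow is C4-N3, with O5 and C2 on its carbonyl end and H3 and C1 on its nitrogen end. No bond forms or breaks: this is a rotation about the carbon-nitrogen bond in an N-aryl amide. The numbers in this note have a single origin. The origin of the geometries and energies is a neural network potential, OrbMol v2.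

Which of H3 and C1 faces O5 at each end of the motion? Where do those two atoms stand at the top? Does the turning bond stretch, and does N3 stay flat? Do the neighbouring bonds respond? Do the ring systems stay still while the amide turns? How much energy does the passage take?

Take the ends of the motion first. In the form it leaves H3 stands on the side of O5, and in the form it reaches C1 does. At the transition state H3 and C1 straddle the carbonyl plane and lean toward O5. The torsion angle O5-C4-N3-H3 reads 82° at the saddle, against about 10° in the form it leaves and about 160° in the form it reaches. The torsion angle O5-C4-N3-C1 reads -59° in the transition structure, against about -150° in the form it leaves and about -5° in the form it reaches.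

Now the bonds and the nitrogen. C4-N3 runs from 1.38 Å through 1.44 Å at the transition state to 1.38 Å. In the form it leaves the angle sum at N3 is 357°, at the transition state about 350°, in the form it reaches 359°. C4-C2 moves from 1.49 Å in the form it leaves to 1.47 Å in the transition state and to 1.50 Å in the form it reaches. C4-O5 goes from 1.21 Å in the form it leaves to 1.20 Å at the saddle point and to 1.21 Å in the form it reaches. OrbMol v2 aims to copy ωB97M-V/def2-TZVPD. The group joined through C2-C4 turns as well, and a turn about N3-C1 comes with the motion.

Now the energies. Gas-phase electronic energy is meant, measured from the starting form. The path crosses a saddle point 9.4 kcal/mol above the start. The path started from one initial conformer. The step ends 2.6 kcal/mol above its start, with 6.8 kcal/mol for the reverse step. Only one of the two ways over the top was calculated.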